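I look at the drawn step: `n1(C2CC2)c2c(c(=O)c(C(O)=O)c1)cc(F)c(c2C)N1CC(C[N:7](CCC#N)CCC[CH2:2][Br:9])(C1)C>>O=c1c2c(c(C)c(N3CC(C)(C[N+:7]4(CCC#N)CCC[CH2:2]4)C3)c(F)c2)n(cc1C(=O)O)C1CC1.[Br-:9]`. The forecaster thought of charge at once. It reasoned that a neutral reactant would turn into a separated cation and anion in the gas phase.

I take the drawing as it stands. This is a cyclisation in which an amine expels bromide from its own chain. N7 bears three carbon arms in the reactant. Br9 sits on C2, the terminal carbon of a four-carbon arm. The new ring in the product has five atoms. N7-C2 forms and C2-Br9 breaks. The product side holds a formal positive charge on N7, beside a bromide anion. I commit to that reading.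

Now the forecaster's weighing. The forecaster argued that this charge separation would be the main cost in the gas phase. It judged N7 fairly basic, and it reasoned that the cyanoethyl arm would weaken it slightly. It reasoned that the weak carbon-bromine bond and the good leaving group would lower the barrier. The forecaster assumed that closing the ring would cost little entropy, so the free energy barrier should lie close to the electronic one. The forecaster concluded with one figure for the barrier.

The forecaster pictured a late transition state, because considerable ionic character should develop before the energy turned over. It expected C2-Br9 to be greatly stretched. It expected N7-C2 to be fairly short, helped by the tether.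

I turn to the calculation. OrbMol v2 (a neural network potential) supplied the coordinates and energies. Counting starts at the path's first minimum, with gas-phase free energy (1 atm, 298 K, low modes treated after Grimme).

I want the height first. This step has a barrier that comes to 33.1 kcal/mol. The blind guess of 23.0 kcal/mol for the barrier ended up 10.1 kcal/mol too low. The same step carries a 9.9 kcal/mol reaction energy between the minima at either end, where the products lie together as an ion pair. The path was followed from one initial conformer.

I go to the bonds. The bond orders are Wiberg's, by GFN2-xTB.

Now the breaking bond, C2-Br9. The reactant shows a C2-Br9 separation of 1.95 Å at the reactant end of the path. The saddle point shows C2-Br9 with a bond order of 0.51 at the saddle and C2-Br9 at 2.55 Å in the transition structure. The forecast of 2.60 Å for C2-Br9 proved 0.05 Å too long.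

The forming bond is N7-C2. The product has N7-C2 at 1.54 Å at the end of the path. The saddle point has N7-C2 with a bond order of 0.37 at the saddle point and N7-C2 at 1.98 Å at the transition state. The guess of 2.00 Å for N7-C2 came out 0.02 Å too long. The potential was fitted to ωB97M-V with def2-TZVPD. The uphill reaction energy belongs to the gas phase. A polar solvent stabilises the ammonium and bromide ions, and there such a ring closure runs downhill.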